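I look at the drawing first: `FC(F)[CH2:1][OH:3].COC[C:2](C)=[O:8]>>FC(F)[CH:1]=[O:3].COC[C@H:2](C)[OH:8]`. C1 carries the hydroxyl group and stands next to a difluoromethyl group. C2 is the carbonyl carbon, and it carries a methyl group and a methoxymethyl group.

As drawn, from left to right, this step is an uncatalysed transfer of two hydrogens from an alcohol to a carbonyl group.

I list the bonds. H1-C1 and O3-H3 break. H1-C2 and H3-O8 form. C1-O3 rises to a double bond, and C2-O8 drops to a single bond.

Now the expectations from the structures alone. The forecaster reasoned that a direct transfer with no metal or acid to organise the ring would be demanding. One would expect the difluoromethyl group to pull electron density away from H1-C1 and to raise the barrier. The forecaster judged that the methoxymethyl group would help a little at C2 and would leave most of that cost in place. For the energy of the exchange, the forecaster reasoned that a ketone would be more stabilised relative to its alcohol than an aldehyde would be. It argued that the difluoromethyl group would add to the cost by destabilising the aldehyde. The methoxymethyl group should compensate in part, and the net result should be a cost.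

I fix my frame before any number: the setting, unless another is named: electronic energy, ωB97M-V/def2-TZVP//B3LYP-D3(BJ)/def2-SVP, the gas phase, with a barrier measured from the separated molecules. For the saddle point, the calculation gives a barrier that comes to 32.8 kcal/mol in electronic energy above the separated molecules at ωB97M-V/def2-TZVP//B3LYP-D3(BJ)/def2-SVP in the gas phase. The blind forecast of 42.0 kcal/mol for the barrier in electronic energy above the separated molecules at ωB97M-V/def2-TZVP//B3LYP-D3(BJ)/def2-SVP in the gas phase proved 9.2 kcal/mol too high.

I go through the kinds of energy. Zero-point energy comes first, and I write down a barrier that comes to 30.2 kcal/mol in electronic energy with zero-point energy above the separated molecules at ωB97M-V/def2-TZVP//B3LYP-D3(BJ)/def2-SVP in the gas phase. The enthalpy of activation is the heat content of the saddle point minus that of the separated molecules. Here I note a barrier that comes to 29.4 kcal/mol in enthalpy above the separated molecules at ωB97M-V/def2-TZVP//B3LYP-D3(BJ)/def2-SVP in the gas phase. Free energy brings a barrier that comes to 43.6 kcal/mol in free energy (harmonic, 1 atm) above the separated molecules at ωB97M-V/def2-TZVP//B3LYP-D3(BJ)/def2-SVP in the gas phase. With the low modes treated, I get a barrier that comes to 44.0 kcal/mol in free energy (low modes after Grimme, 1 atm) above the separated molecules at ωB97M-V/def2-TZVP//B3LYP-D3(BJ)/def2-SVP in the gas phase. Changing the standard state, I take a barrier that comes to 41.7 kcal/mol in free energy (harmonic, 1 M) above the separated molecules at ωB97M-V/def2-TZVP//B3LYP-D3(BJ)/def2-SVP in the gas phase. With both changes, I arrive at a barrier that comes to 42.1 kcal/mol in free energy (low modes after Grimme, 1 M) above the separated molecules at ωB97M-V/def2-TZVP//B3LYP-D3(BJ)/def2-SVP in the gas phase.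

Next I keep the geometries and change the level. Keeping the structures of the saddle point and of the minima on both sides as B3LYP-D3(BJ)/def2-SVP gave them, the barrier in electronic energy above the separated molecules in the gas phase is 22.0 kcal/mol at B3LYP-D3(BJ)/def2-SVP, 29.4 kcal/mol at B3LYP-D3(BJ)/def2-TZVP, 31.9 kcal/mol at M06-2X/def2-TZVP, 20.6 kcal/mol at PBE0-D3(BJ)/def2-SVP and 32.8 kcal/mol at ωB97M-V/def2-TZVP. I compare each with the geometry's own level. First, from B3LYP-D3(BJ)/def2-SVP to B3LYP-D3(BJ)/def2-TZVP//B3LYP-D3(BJ)/def2-SVP the barrier, counted from the separated molecules, rises by 7.4 kcal/mol; both barriers are in electronic energy in the gas phase. Next, from B3LYP-D3(BJ)/def2-SVP to M06-2X/def2-TZVP//B3LYP-D3(BJ)/def2-SVP the barrier, counted from the separated molecules, rises by 9.9 kcal/mol; both barriers are in electronic energy in the gas phase. Last, from B3LYP-D3(BJ)/def2-SVP to PBE0-D3(BJ)/def2-SVP//B3LYP-D3(BJ)/def2-SVP the barrier, counted from the separated molecules, falls by 1.4 kcal/mol; both barriers are in electronic energy in the gas phase.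

Where does the step lead? I find a reaction energy that comes to 16.2 kcal/mol in electronic energy between the minima at the two ends of the path at ωB97M-V/def2-TZVP//B3LYP-D3(BJ)/def2-SVP in the gas phase. I also find a reaction energy that comes to 17.2 kcal/mol in electronic energy between the minima at the two ends of the path at B3LYP-D3(BJ)/def2-SVP in the gas phase. The calculation adds a reaction energy that comes to 8.7 kcal/mol in electronic energy between the separate, relaxed molecules of the two sides at ωB97M-V/def2-TZVP//B3LYP-D3(BJ)/def2-SVP in the gas phase. The blind forecast of 5.0 kcal/mol for the reaction energy in electronic energy between the separate, relaxed molecules of the two sides at ωB97M-V/def2-TZVP//B3LYP-D3(BJ)/def2-SVP in the gas phase proved 3.7 kcal/mol too low.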